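Reading `CCC[C:7](=[O:4])[N-:5][N+:8]#[C:6]c1ccccc1>>CCC[c:7]1[o:4][c:6](-c2ccccc2)[n:8][n:5]1` outward from the reacting atoms, the groups are easy to place. C7 is a carbonyl carbon: it carries a straight propyl chain, the double-bonded O4, and N5. N5 bears the formal negative charge and has no hydrogen on it; its other neighbour is N8. N8 bears the formal positive charge and is drawn with a triple bond to C6. C6 carries a phenyl group directly, and that ring has no substituents of its own. So there are two carbon groups at the reacting atoms: propyl on C7, beside O4 and N5, and phenyl on C6, beside N8.

In `CCC[C:7](=[O:4])[N-:5][N+:8]#[C:6]c1ccccc1` the reacting atoms lie in an open row of five, O4, C7, N5, N8, C6, with O4 and C6 at the two ends. The product `CCC[c:7]1[n:5][n:8][c:6](-c2ccccc2)[o:4]1` has a five-membered ring holding one oxygen, two nitrogens and two carbons. In that ring O4 stands between C7 and C6, N5 and N8 are still neighbours, C7 is bonded to N5, and C6 is bonded to N8. The propyl chain stays on C7 and the phenyl group stays on C6. The product is drawn with no formal charges.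

The step drawn here, read from left to right, is a ring closure of an N-acyl nitrile imine to a 1,3,4-oxadiazole.

Now the bonds, going along the row. The two ends of the row meet: C6-O4 forms, and it is the one new bond of the step. Nothing is drawn as breaking. Everything else is a change of order between atoms that are already bonded. C7-O4 drops to a single bond. N5-C7 rises to a double bond, taking the Kekulé drawing of the ring. C6-N8 goes from the triple bond of the open row to the double bond of that same drawing. The formal charges on N5 and N8 are gone in the same step. That makes one new bond between O4 and C6, three changes of order around the row, and the propyl and phenyl groups carried through untouched.

At B3LYP-D3(BJ)/def2-SVP in the gas phase: electronic energies, counted from the minimum at the reactant end of the path; a bond's progress is the share made of its change in Wiberg bond order between the path's two ends.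

6.1 kcal/mol is the barrier, -32.9 kcal/mol the reaction energy.

The saddle point in numbers: C6-O4 2.33 Å (bond order 0.21).

The forming bond has come 16% of its way at the saddle point; the 97 steps of its class computed alike show a median of 16%, eight of ten between 15% and 17%: this step lies at that median.

Cut in two at their median reaction energy, -31.8 kcal/mol, these steps stand so: the more downhill half has its saddle points at a median of 16%, the other half at 16%: within a point of each other: in this class the two halves do not part; this step is of the more downhill half.

Three classes, computed alike and ordered by their median reaction energies, each with that median and, behind it, the median of how far the bonds have come at its saddle points: 70 steps of the kind a diimide reduction of an alkyne: -89.3 kcal/mol, 15%; this step's own class, 97 steps: -31.8 kcal/mol, 16%; 136 steps of the kind a 1,3-shift of a silyl group from carbon to oxygen: -7.9 kcal/mol, 54%.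

A next step of this step's class has one point to allow for around the class's median: eight of ten or more of its steps keep within that. This step's reaction energy is better taken from ωB97M-V/def2-TZVP, which on the same geometries gives -41.9 kcal/mol. At ωB97M-V/def2-TZVP the median reaction energy for this step's class would be about -41 kcal/mol in place of -31.8 kcal/mol.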